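`Clc1ccccc1[C:9]([CH:5]=[C:1]=[O:8])=[O:7].FC(F)(F)[CH:6]=[O:2]>>FC(F)(F)[C@H:6]1[O:7][C:9](c2ccccc2Cl)=[CH:5][C:1](=[O:8])[O:2]1`

`N#CC[C:9](=[O:7])[CH:5]=[C:1]=[O:8].FC(F)(F)[CH:6]=[O:2]>>N#CC[C:9]1=[CH:5][C:1](=[O:8])[O:2][C@@H:6](C(F)(F)F)[O:7]1`

One class holds both reactions shown: taken from left to right as drawn, either one is a [4+2] cycloaddition of an alpha-oxoketene with a carbonyl compound to a 1,3-dioxin-4-one.

One change between the two structures: the group on C9. It is a 2-chlorophenyl ring in the 2-chlorophenyl member, and in the cyanomethyl member it is a cyanomethyl group, a methylene carbon carrying the cyano group.

Left-hand side, same layout in both members: two separate molecules. One is a ketene: C1 is double-bonded to O8 and to C5, and C5 is joined to the ketone carbon C9, which carries O7. The other is an aldehyde: C6 is double-bonded to O2 and carries a hydrogen and a trifluoromethyl group.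

Right-hand side: one molecule, built around a six-membered ring. Reading the ring by labels: C6, O7, C9, C5, C1, O2, and back to C6.

Bonds, for both members: O7-C6 forms, and C1-O2 forms. These two join the molecules. C9-C5 rises to a double bond. O7-C9 drops to a single bond, C5-C1 drops to a single bond, and C6-O2 drops to a single bond. No pair of bonded atoms comes apart.

Where the changed group sits: on C9, on both sides. On the left C9 is the ketone carbon; on the right it is a ring carbon, bound to O7 and double-bonded to C5. The group therefore stands directly on an atom whose bonds change. C9 is one bond from O7, an end of the new O7-C6 bond, and two bonds from C1, an end of the new C1-O2 bond.

Which member has the lower, that is the more negative, reaction energy is said only for differences above 1.0 kcal/mol; reactants and products keep their gas-phase structures, and the solvent model is applied to these in a single-point calculation; the four reaction energies are electronic energies, computed at B3LYP-D3(BJ)/def2-SVP; both reaction energies are defined alike: the difference between the separate, relaxed molecules of the two sides, with the left-hand side subtracted.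

The 2-chlorophenyl member's reaction energy in the gas phase amounts to -36.4 kcal/mol, the cyanomethyl member's to -32.8 kcal/mol: the 2-chlorophenyl member is lower in reaction energy by 3.6 kcal/mol.

The reaction energies in a conductor-like polarizable continuum model of toluene are -35.8 kcal/mol (the 2-chlorophenyl member) and -32.5 kcal/mol (the cyanomethyl member): the 2-chlorophenyl member is lower in reaction energy by 3.3 kcal/mol.

Run the cyanomethyl member's reaction forwards and the 2-chlorophenyl member's backwards, on paper: the energy of that exchange is the cyanomethyl member's reaction energy less the 2-chlorophenyl member's.

The step from the gas phase to the conductor-like model of toluene changes the reaction energy of the 2-chlorophenyl member by +0.6 kcal/mol and that of the cyanomethyl member by +0.3 kcal/mol; that takes the difference from +3.6 kcal/mol to +3.3 kcal/mol: a change of 0.3 kcal/mol.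

Within the class (824 counted pairs from 468 reactions), the median shift of a reaction energy is 0.9 kcal/mol in size, the median change of a difference 0.3 kcal/mol; eight in ten differences change by 0.6 kcal/mol or less; a lower member can be named in the gas phase in 551 pairs: in the conductor-like model of toluene the same member is lower in 524, the other in none, and the call is too close in 27; that count includes this pair.

Given a further pair from this class, estimate the difference in the conductor-like model of toluene by the one in the gas phase; eight times out of ten the two lie within 0.6 kcal/mol; in 524 of the 551 ranked pairs the lower member stays the same; the 0.3 kcal/mol of a difference compares with 0.9 kcal/mol for a reaction energy on its own: at least double; what is measured is the change of medium, not the error of the continuum model.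

Held against that rule, this pair's difference changes by 0.3 kcal/mol, within the rule's 0.6 kcal/mol; and the 2-chlorophenyl member keeps the lower reaction energy from the gas phase to the conductor-like model of toluene.

How often such an estimate holds was counted on some computed cases of the class; for further cases it may hold less often.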